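In the reaction `N#CC[C:1](CC#N)=[S+:3][O-:9].C[C:8]#[C:6]c1ncco1>>C[C:8]1=[C:6](c2ncco2)[O:9][S:3][C:1]1(CC#N)CC#N`, two cyanomethyl groups sit on C1, each joined to it through a methylene carbon that leads on to a cyano group. C1 carries one further partner, S3, and is drawn with a double bond to it. S3 bears a formal positive charge, and O9, singly bonded to S3, bears a formal negative charge. C1, S3 and O9 make a chain of three atoms, and its two ends are C1 and O9. In the other partner, an alkyne, C8 and C6 are the two carbons of the triple bond. C8 carries a methyl group. C6 carries an oxazole ring, attached through the ring carbon that stands between the ring nitrogen and the ring oxygen.

The product shows which end goes where. C1 is bonded there to C8, and O9 to C6, so the methyl-bearing carbon stands beside the carbon with the two cyanomethyl groups, and the oxazole-bearing carbon stands beside oxygen. C1-C8 and O9-C6 are the two new bonds, and both form in the same step. C8-C6 drops to a double bond, and C1-S3 drops to a single bond. S3-O9 is drawn as a single bond on both sides. The product as drawn has no formal charges, and C1 now carries four single bonds: to its two cyanomethyl groups, to S3 and to C8. The product holds a ring of five atoms, C1, S3, O9, C6 and C8, with the methyl group still on C8, the oxazole ring still on C6, and both cyano groups outside the ring.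

At the saddle point the reacting atoms form a ring of five atoms.

Each number in a solvent rests on single points at the gas-phase geometries, in electronic energy at B3LYP-D3(BJ)/def2-SVP, and is set against the gas phase; the barrier is counted from the complex of the two partners; up to 0.5 kcal/mol counts as about the same. The calculation gives the step a barrier of 26.2 kcal/mol in the gas phase. With the conductor-like model, acetonitrile lowers the barrier by 1.0 kcal/mol; toluene lowers it by 0.5 kcal/mol: the second counts as about the same as in the gas phase. With SMD, acetonitrile lowers the barrier by 1.1 kcal/mol; toluene lowers it by 0.1 kcal/mol: the second counts as about the same as in the gas phase. For each solvent the two continuum models, the conductor-like one and SMD, give barriers within 0.5 kcal/mol of each other. Charges are IAO charges. The labelled atoms are C1, S3 and O9 of the sulfur-oxygen partner and C6 and C8 of the alkyne; at them C1-C8 and O9-C6 form, C8-C6 drops to a double bond, C1-S3 drops to a single bond, and S3-O9, drawn single on both sides, changes in its computed bond order. Signs aside, the labelled atoms bear 0.47 e less charge at the transition state than at the reactant end of the path. Of every 100 steps computed alike whose labelled atoms bear over 0.10 e less charge, signs aside, at the transition state, acetonitrile in the conductor-like model lowers the barrier in 31, leaves it about the same in 36 and raises it in 33: this step is one of the 31 with the lower barrier; in SMD acetonitrile lowers this step's barrier. This step's gas-phase barrier is better taken from ωB97M-V/def2-TZVP, which on the same geometries gives 33.3 kcal/mol.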